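`O=[N+]([O-])[c:9]1[c:2]([O:13][CH2:10][CH:4]=[CH2:3])cc[cH:7][cH:1]1>>O=[N+]([O-])[C@:9]1([CH2:3][CH:4]=[CH2:10])[C:2](=[O:13])C=C[CH:7]=[CH:1]1`

`C1CC1[c:9]1[c:2]([O:13][CH2:10][CH:4]=[CH2:3])[cH:7][cH:1][cH:8][cH:12]1>>C1CC1[C@:9]1([CH2:3][CH:4]=[CH2:10])[C:2](=[O:13])[CH:7]=[CH:1][CH:8]=[CH:12]1`

Taken from left to right as drawn, the one reaction is a Claisen-type [3,3]-sigmatropic rearrangement of an allyl vinyl or allyl aryl ether, sulfide or amine and so is the other.

The nitro member and the cyclopropyl member share one core on the left-hand side: a benzene ring whose carbon C2 carries O13, with O13 joined to the methylene carbon C10 of an allyl chain, in which C10-C4 is a single bond and C4-C3 a double bond. On the right-hand side of each stands a six-membered carbon ring with C2 as a ketone carbon and C9 as a quaternary carbon that carries the allyl chain through C3. The right-hand side has the new bond C9-C3, and the bond O13-C10 is lost. C2-O13 rises to a double bond, C10-C4 rises to a double bond, C4-C3 drops to a single bond, and C9-C2 drops to a single bond. The other four ring carbons carry two carbon-carbon double bonds on the right-hand side. The one group that is changed stands on C9: the nitro group in the nitro member, the cyclopropyl group in the cyclopropyl member. On the left-hand side this group sits on a benzene ring carbon, next to C2, which bears O13. On the right-hand side it sits on the same atom C9, at the new bond C9-C3 and next to the ketone carbon C2.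

For both members the reaction energy is taken between the reactant and the product, each at its lowest located minimum, right-hand side less left-hand side; lower means more negative or less positive, and a lower member is named only where the two differ by more than 1.0 kcal/mol; the structures of reactants and products were optimised once, at B3LYP-D3(BJ)/def2-SVP, and both levels use them; neither the kind of energy nor the medium changes: each number is an electronic reaction energy in the gas phase.

The nitro member has a reaction energy of 10.8 kcal/mol at B3LYP-D3(BJ)/def2-SVP, the cyclopropyl member one of 12.7 kcal/mol: a difference of 1.9 kcal/mol, and the nitro member lies lower.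

At ωB97M-V/def2-TZVP the reaction energy of the nitro member is 8.0 kcal/mol and that of the cyclopropyl member 10.1 kcal/mol: a difference of 2.1 kcal/mol, and the nitro member lies lower.

The cyclopropyl member's reaction energy less the nitro member's equals the energy of an exchange on paper, in which the cyclopropyl member's reaction runs forwards and the nitro member's backwards.

Putting ωB97M-V/def2-TZVP in place of B3LYP-D3(BJ)/def2-SVP shifts the nitro member's reaction energy by -2.8 kcal/mol and the cyclopropyl member's by -2.6 kcal/mol; that takes the difference from +1.9 kcal/mol to +2.1 kcal/mol: a change of 0.2 kcal/mol.

For 1,459 pairs from 1,490 reactions of the class, a pair's difference changes by a median of 0.7 kcal/mol, against 1.1 kcal/mol for a reaction energy alone, both as sizes; in eight pairs out of ten the change is 1.5 kcal/mol or less; a lower member is named at B3LYP-D3(BJ)/def2-SVP in 1,071 pairs; at ωB97M-V/def2-TZVP that member stays lower in 929, gives way in 1, and the call is too close in 141; that count includes this pair.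

Looking ahead to the next pair of this class, take the difference at ωB97M-V/def2-TZVP to be its value at B3LYP-D3(BJ)/def2-SVP: within 1.5 kcal/mol of that value eight times out of ten; of the 1,071 ranked pairs the ranking survives in 929; the 0.7 kcal/mol of a difference compares with 1.1 kcal/mol for a reaction energy on its own: larger, though not double; the accuracy of either level is not what these counts test.

This pair's own difference changes by 0.2 kcal/mol between the two settings, within the rule's 1.5 kcal/mol; the ranking is the same both times: the nitro member lies lower at B3LYP-D3(BJ)/def2-SVP and at ωB97M-V/def2-TZVP.

How often such an estimate holds was counted on some computed cases of the class; for further cases it may hold less often.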